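`CO[B:7](OC)[CH2:4]/[CH:9]=[CH:2]\C.FC[CH:1]=[O:5]`

Look at what sits on the reacting atoms, class, and start with the boron compound. Its boron atom, B7, carries two methoxy groups and a methylene carbon, C4. C4 is joined to C9, and C9 is double-bonded to C2, which carries a methyl group. As drawn, the methyl group and C4 stand on the same side of that double bond. Now the other partner, an aldehyde. Its carbon, C1, is double-bonded to O5 and carries one hydrogen and a fluoromethyl group.

You can write the whole change like this: `CO[B:7](OC)[CH2:4]/[CH:9]=[CH:2]\C.FC[CH:1]=[O:5]>>CO[B:7](OC)[O:5][C@H:1](CF)[C@H:2](C)[CH:9]=[CH2:4]`

Which atoms meet? Read across the arrow. In the product, O5 is bonded to B7, and C1 is joined to C2, the carbon with the methyl group. So C2-C1 and B7-O5 are the two new bonds. Note where the new carbon-carbon bond lands: at C2, two bonds away from C4, and C4 is the carbon that held the boron. What happens to boron, then? C4-B7 breaks, and boron ends up on oxygen, still with its two methoxy groups.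

And the double bonds? C9-C4 rises to a double bond and C2-C9 drops to a single bond, so the alkene has moved one position along the chain, and a vinyl group now hangs on C2. O5-C1 drops to a single bond, and O5 bridges C1 and B7. All six changes belong to the same step.

What shape do the reacting atoms take at the saddle point? B7, C4, C9, C2, C1 and O5 form a ring of six atoms there, a boat. In the product, C1 and C2 each bear four different groups, so this one step makes two neighbouring stereocentres.

No structure was relaxed in a solvent: each number there rests on single points at the gas-phase geometries and is set against the gas phase; energies are electronic, at B3LYP-D3(BJ)/def2-SVP, the barrier counted from the complex of the two partners; 0.5 kcal/mol or less counts as about the same. For this step the calculation gives a barrier of 15.2 kcal/mol in the gas phase. In acetonitrile the conductor-like model lowers the barrier by 0.2 kcal/mol and SMD lowers it by 0.2 kcal/mol: both count as about the same as in the gas phase. The methyl group stays on C2, the fluoromethyl group on C1 and the two methoxy groups on B7 from reactants to product. In toluene the conductor-like model lowers the barrier by 0.1 kcal/mol and SMD leaves it unchanged to the tenth of a kcal/mol: both count as about the same as in the gas phase. The fluorine atom stands on the carbon next to C1, on a bond that is unchanged from reactant to product. Acetonitrile and toluene leave the barrier about where the other does, 0.1 kcal/mol apart, both in the conductor-like model. The charges are IAO charges. The labelled atoms are C1 and O5 of the aldehyde and B7, C4, C9 and C2 of the boron compound; at them C2-C1 and B7-O5 form, C4-B7 breaks, C9-C4 rises to a double bond, and C2-C9 and O5-C1 drop to single bonds. At the transition state the labelled atoms bear 0.25 e less charge, signs aside, than at the reactant end of the path. Take 100 steps computed alike whose labelled atoms bear over 0.10 e less charge, signs aside, at the transition state: acetonitrile in the conductor-like model lowers the barrier in 31 of them, leaves it about the same in 35 and raises it in 34; this step is among the 35 with about the same barrier; in SMD acetonitrile leaves this step's barrier about the same.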